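Notes to self on this step. What sits on the reacting atoms: in `[CH2:6]=[N+:7]1CCC(=O)[N-:1]1`, C6 is a bare methylene end double-bonded to N7, which carries the positive charge. N1 stands next to N7 in the five-membered ring, carries the negative charge and is bonded to the ring carbonyl carbon. In `[CH2:4]=[C:9](C)C(C)=O`, C9 bears a methyl group and an acetyl group, and C4 is a bare methylene end. The whole step as drawn: `O=C1CC[N+:7](=[CH2:6])[N-:1]1.CC(=O)[C:9](C)=[CH2:4]>>CC(=O)[C@:9]1(C)[CH2:6][N:7]2CCC(=O)[N:1]2[CH2:4]1`. As drawn, from left to right, this step is a 1,3-dipolar cycloaddition of an azomethine imine to an alkene. The new bonds are C6-C9 and N1-C4. C6-N7 drops to a single bond, and C9-C4 drops to a single bond. The saddle point in question is exo, with the acetyl carbonyl group s-trans to the C9-C4 double bond.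

The forecaster reasoned that the acetyl group should keep the barrier down by making this alkene reactive toward the dipole. It thought that the methyl and acetyl groups on C9 should make the C6-C9 bond costly to form. The forecaster argued that turning two pi bonds into two sigma bonds should be strongly downhill. It expected the loss of the dipole's delocalization and the quaternary centre at C9 to temper that.

Now the energies. Convention for these notes: unless something else is named, an energy here is an electronic energy at ωB97M-V/def2-TZVP on geometries from B3LYP-D3(BJ)/def2-SVP in the gas phase and a barrier is counted from the separated molecules. For the saddle point the calculation gives a barrier of 8.7 kcal/mol above the separated molecules, in electronic energy at ωB97M-V/def2-TZVP//B3LYP-D3(BJ)/def2-SVP in the gas phase. The blind forecast of 13.0 kcal/mol for the barrier in electronic energy above the separated molecules at ωB97M-V/def2-TZVP//B3LYP-D3(BJ)/def2-SVP in the gas phase turned out 4.3 kcal/mol too high.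

Which zero, though? The reactant end of the path is a minimum of its own, and the count can start there. The same saddle point then carries a barrier of 19.0 kcal/mol above the complex of the two partners, in electronic energy at ωB97M-V/def2-TZVP//B3LYP-D3(BJ)/def2-SVP in the gas phase. Next, the gap between the two zeros at the level of the geometries. Counted from the complex of the two partners the barrier in electronic energy at B3LYP-D3(BJ)/def2-SVP in the gas phase is 12.6 kcal/mol higher than counted from the separated molecules. Keep basis-set superposition in mind: with a double-zeta basis, partners that sit close use each other's basis functions, so the complex and the saddle point both come out a few kcal/mol too low relative to the separated molecules.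

Now keep the structures and change the level. Level after level on the same structures (the saddle point and the minima on both sides, from B3LYP-D3(BJ)/def2-SVP), the barrier in electronic energy above the separated molecules in the gas phase reads 4.5 kcal/mol at B3LYP-D3(BJ)/def2-SVP, 9.3 kcal/mol at B3LYP-D3(BJ)/def2-TZVP, 6.9 kcal/mol at M06-2X/6-311+G(d,p), 7.8 kcal/mol at ωB97X-D/6-311+G(d,p) and 8.7 kcal/mol at ωB97M-V/def2-TZVP. Set against the starting level, from B3LYP-D3(BJ)/def2-SVP to B3LYP-D3(BJ)/def2-TZVP//B3LYP-D3(BJ)/def2-SVP the barrier, counted from the separated molecules, rises by 4.8 kcal/mol; both barriers are in electronic energy in the gas phase. Next in line, from B3LYP-D3(BJ)/def2-SVP to M06-2X/6-311+G(d,p)//B3LYP-D3(BJ)/def2-SVP the barrier, counted from the separated molecules, rises by 2.4 kcal/mol; both barriers are in electronic energy in the gas phase. Last of the three, from B3LYP-D3(BJ)/def2-SVP to ωB97X-D/6-311+G(d,p)//B3LYP-D3(BJ)/def2-SVP the barrier, counted from the separated molecules, rises by 3.3 kcal/mol; both barriers are in electronic energy in the gas phase.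

Where does the step lead? The path ends with a -29.4 kcal/mol reaction energy between the minima at the two ends of the path, in electronic energy at ωB97M-V/def2-TZVP//B3LYP-D3(BJ)/def2-SVP in the gas phase. The geometry level shows a -23.8 kcal/mol reaction energy between the minima at the two ends of the path, in electronic energy at B3LYP-D3(BJ)/def2-SVP in the gas phase. The separate molecules show a -43.6 kcal/mol reaction energy between the separate, relaxed molecules of the two sides, in electronic energy at ωB97M-V/def2-TZVP//B3LYP-D3(BJ)/def2-SVP in the gas phase. The blind forecast of -36.0 kcal/mol for the reaction energy in electronic energy between the separate, relaxed molecules of the two sides at ωB97M-V/def2-TZVP//B3LYP-D3(BJ)/def2-SVP in the gas phase turned out 7.6 kcal/mol too high.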